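How high is the barrier for this ring closure, and how far does the number differ from one surrounding to another?

Let us begin with the groups in the reaction as drawn, `CC[N+:6](=[CH2:8])[O-:3].FC(F)(F)[C:7]#[C:1]C(F)(F)F>>CC[N:6]1[CH2:8][C:7](C(F)(F)F)=[C:1](C(F)(F)F)[O:3]1`. On the left stands a nitrone. Its nitrogen N6 carries an ethyl group, a double bond to the methylene end C8 and a single bond to O3. As drawn, N6 bears a formal positive charge and O3 a formal negative one, and C8 has two hydrogens besides its bond to N6. The partner is an alkyne: C7 and C1 are joined by a triple bond, and each of them carries one trifluoromethyl group, so neither alkyne carbon bears a hydrogen. C7 and C1 carry the same group, and swapping them gives the same product as drawn.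

Now read across to the right. The ethyl group still stands on N6, and each trifluoromethyl group still stands on its own carbon. The connections are what differ: C8 is now bonded to C7, and O3 is now bonded to C1. Walk round the product from N6 through C8, C7, C1 and O3 and you arrive back at N6, which makes a ring of five atoms. Three of these atoms come from the nitrone and two from the alkyne. The formal charges on N6 and O3 are gone, and the product is neutral as drawn. The double bond of the ring lies between the two carbons that carry the trifluoromethyl groups.

At the saddle point, the reacting atoms C8, N6, O3, C1 and C7 form a ring of five atoms. What does it cost to reach that structure?

Energies are electronic, at B3LYP-D3(BJ)/def2-SVP; the barrier is counted from the complex of the two partners; each number in a solvent rests on single points at the gas-phase geometries and is set against the gas phase; 0.5 kcal/mol or less counts as about the same. For this ring closure the calculation gives a barrier of 6.3 kcal/mol in the gas phase. With the conductor-like model, acetonitrile lowers the barrier by 0.2 kcal/mol; toluene lowers it by 0.1 kcal/mol: both count as about the same as in the gas phase. With SMD, acetonitrile lowers the barrier by 0.7 kcal/mol; toluene lowers it by 0.2 kcal/mol: the second counts as about the same as in the gas phase. For each solvent the two continuum models, the conductor-like one and SMD, give barriers within 0.5 kcal/mol of each other. By charge is meant the IAO charge. The labelled atoms are O3, N6 and C8 of the nitrone and C1 and C7 of the alkyne: C8-C7 and O3-C1 form, C8-N6 drops to a single bond, and C7-C1 drops to a double bond. Signs aside, the labelled atoms bear 0.18 e less charge at the transition state than at the reactant end of the path. Take 100 steps computed alike whose labelled atoms bear over 0.10 e less charge, signs aside, at the transition state: acetonitrile in the conductor-like model lowers the barrier in 31 of them, leaves it about the same in 36 and raises it in 33; this step is among the 36 with about the same barrier; in SMD acetonitrile lowers this step's barrier.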